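Notes to self on one cycloaddition step, forecast against calculation. The forecaster could see the structures, the bonds that change, the level and the medium; it could see no number of the calculation. It could see no energy, no distance and no charge. The step as drawn: `C[C:5](=[CH2:8])[C:6](Cl)=[CH2:2].FC(F)[CH:9]=[O:7]>>C[C:5]1=[C:6](Cl)[CH2:2][C@@H:9](C(F)F)[O:7][CH2:8]1`.

As drawn, from left to right, this step is a hetero-Diels-Alder reaction of a diene with a heterodienophile.

Partner A is `[CH2:8]=[C:5](C)[C:6](=[CH2:2])Cl`, which bears C2, C5, C6 and C8, and partner B is `[O:7]=[CH:9]C(F)F`, which bears O7 and C9.

Reading the drawing before anything else: on partner A, C5 carries the methyl group and C6 carries the chlorine. C8 is the methylene end joined to C5, and C2 is the methylene end joined to C6. On partner B, C9 is the carbonyl carbon, bonded to O7 and to the difluoromethyl group. Two bonds form, C2-C9 and C8-O7, and they close a six-membered ring that holds one oxygen. C6-C5 rises to a double bond. C2-C6, C5-C8 and C9-O7 each drop to a single bond. In the product, C2 sits between C6 and C9, and C8 sits between C5 and O7.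

Now the forecaster's line of thought. The forecaster reasoned that the methyl group on C5 would help partner A supply electrons and that the difluoromethyl group would make partner B strongly electron-poor. It reasoned that the accepting orbital of partner B would be concentrated on C9. The forecaster judged the oxygen to be less willing to engage at long range, so it expected C8-O7 to stay the longer of the two distances at the saddle point. The forecaster thought the chlorine on C6 would hamper the carbon end somewhat, but it judged that the fluorinated partner would more than compensate. It expected the barrier to sit below that of the same addition to an unactivated aldehyde and above that of a carbon-carbon addition to a strong dienophile. From that balance the forecaster inferred a figure for the barrier and a figure for each distance. The forecaster pictured an early saddle point, since the diene would still keep nearly its starting shape.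

Now the calculation, one item at a time. The path has a single stage. The saddle point is the endo one, with the difluoromethyl group as reference group, and its reacting atoms form a ring of six atoms.

Which distances does this structure carry? The optimised saddle point has a C2-C9 distance of 2.02 Å at the transition state. The forecast of 2.08 Å for C2-C9 came out 0.06 Å too long, which counts as a hit. At the oxygen end the same structure has a C8-O7 distance of 2.13 Å. For this distance, the forecast of 2.48 Å for C8-O7 came out 0.35 Å too long. For scale, the path ends with a C2-C9 distance of 1.53 Å at the product end of the path and a C8-O7 distance of 1.41 Å.

A second measure comes next. By bond order is meant the Wiberg bond order in the IAO basis, by charge the IAO charge, at B3LYP-D3(BJ)/def2-SVP. How far has each new bond come? The saddle point shows C2-C9 with a bond order of 0.47 at the transition state and C8-O7 with a bond order of 0.29. C2-C9 is further along than C8-O7 at the transition state. Along the carbon chain of partner A the structure has C6-C5 with a bond order of 1.32 at the transition state, C2-C6 with a bond order of 1.40 and C5-C8 with a bond order of 1.51. The carbonyl of partner B has C9-O7 with a bond order of 1.47. In percentages, C2-C9 has made 47% of its change in bond order, and C8-O7 has made 30% of its change in bond order. The two forming bonds have made 38% of their change in bond order on average, and the structure has a synchronicity of 0.77 at the transition state. The blind forecast that the transition state would be early holds: the saddle point is early.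

Charge also moves between the two partners on the way up. Partner A has given up 0.25 e of charge at the transition state, and partner B has taken up 0.25 e of charge at the transition state.

The energies remain, and they need their convention written down once. Unless something else is named, barriers are counted from the separated molecules and given in electronic energy with zero-point energy, in the gas phase, at ωB97M-V/def2-TZVP//B3LYP-D3(BJ)/def2-SVP. The step as a whole comes with a -31.0 kcal/mol reaction energy between the separate, relaxed molecules of the two sides, in electronic energy with zero-point energy at ωB97M-V/def2-TZVP//B3LYP-D3(BJ)/def2-SVP in the gas phase. As a side check on the surroundings, the barrier, counted from the separated molecules, moves by 0.8 kcal/mol on the way from the gas phase into the SMD (solvation model based on density) continuum model of acetonitrile, at B3LYP-D3(BJ)/def2-SVP, in electronic energy: the two values count as about the same. The barrier, counted from the separated molecules, moves by 0.3 kcal/mol on the way from the gas phase into the SMD (solvation model based on density) continuum model of toluene, at B3LYP-D3(BJ)/def2-SVP, in electronic energy: the two values count as about the same.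

And the height of the climb? Level after level on the same structures (the saddle point and the minima on both sides, from B3LYP-D3(BJ)/def2-SVP), the barrier in electronic energy with zero-point energy above the separated molecules in the gas phase reads 13.5 kcal/mol at B3LYP-D3(BJ)/def2-SVP, 13.4 kcal/mol at B3LYP-D3(BJ)/6-31G(d), 16.5 kcal/mol at M06-2X/6-31G(d), 11.7 kcal/mol at PBE0-D3(BJ)/def2-SVP and 20.4 kcal/mol at ωB97M-V/def2-TZVP. The blind forecast of 22.0 kcal/mol for the barrier in electronic energy with zero-point energy above the separated molecules at ωB97M-V/def2-TZVP//B3LYP-D3(BJ)/def2-SVP in the gas phase came out 1.6 kcal/mol too high, which counts as a hit.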